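`C[CH2:3][OH:7].CC[C:5](C(F)F)=[O:9]`

C3 of `C[CH2:3][OH:7]` carries a methyl group, the hydroxyl oxygen O7 and the hydrogen H3, and O7 carries H7. C5 of `CC[C:5](C(F)F)=[O:9]` carries an ethyl group and a difluoromethyl group and is double-bonded to O9. The whole reaction is `C[CH2:3][OH:7].CC[C:5](C(F)F)=[O:9]>>C[CH:3]=[O:7].CC[C@H:5](C(F)F)[OH:9]`.

The step drawn here, read from left to right, is an uncatalysed transfer of two hydrogens from an alcohol to a carbonyl group.

Which bonds must change? As drawn, H3-C5 and H7-O9 form, while H3-C3 and O7-H7 break. C3-O7 rises to a double bond and C5-O9 drops to a single bond.

What would one expect from these structures? The forecaster reasoned that moving H3 between two carbon atoms would be the costly part. The forecaster thought that the difluoromethyl group would make C5 a better acceptor for H3. It expected that group to lower the barrier only in part.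

The forecaster pictured O7-H7 stretching as H7 turned toward O9. It reasoned that H7-O9 would form only after the heavy atoms had drawn closer. The forecaster expected O7-H7 to change before H7-O9.

The forecaster judged the step to be close to thermoneutral, so the transition state should be central. The forecaster assumed that both hydrogens would move in one event, so the path should run in one stage.

For the numbers along the path, energies are given in electronic energy at B3LYP-D3(BJ)/def2-SVP in the gas phase and a barrier is counted from the complex of the two partners, unless something else is named. Charges are IAO charges and bond orders are Wiberg bond orders in the IAO basis.

Where do H3 and H7 stand on the way up? Once 25% of the stretch of the path in which the bonds change lies behind, the electronic energy at B3LYP-D3(BJ)/def2-SVP in the gas phase has come to 18.6 kcal/mol above the complex of the two partners; H3-C5 measures 1.69 Å (bond order 0.12), H7-O9 measures 1.51 Å (0.15), H3-C3 measures 1.13 Å (0.82), O7-H7 measures 0.99 Å (0.72).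

Where does the transition state lie? The transition state comes at 50% of the stretch of the path in which the bonds change. The blind forecast that the transition state would be central holds: the four forming and breaking bonds have made 49% of their change in bond order at the transition state, on average: by that measure (under 40% early, over 60% late) it is central; where it lies on the way, in per cent of the stretch, is another measure.

How high does that saddle point stand? The calculation gives a 33.6 kcal/mol barrier in electronic energy above the complex of the two partners at ωB97M-V/def2-TZVP//B3LYP-D3(BJ)/def2-SVP in the gas phase. The climb along the path comes out as a 29.3 kcal/mol barrier in electronic energy above the complex of the two partners at B3LYP-D3(BJ)/def2-SVP in the gas phase. The blind forecast of 38.0 kcal/mol for the barrier in electronic energy above the complex of the two partners at B3LYP-D3(BJ)/def2-SVP in the gas phase turned out 8.7 kcal/mol too high.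

Do the bonds change together or one after the other? At the transition state, H3-C5, H7-O9, H3-C3 and O7-H7 are about equally far along. As to the sequence of the two bonds at H7, the blind forecast that O7-H7 would change before H7-O9 along the path stays open: the calculation does not settle it. The forecast that the path would run in one stage holds: along the path the bonds change in one stage.

Past the transition state, H3 and H7 are again the atoms to watch. Once 76% of the stretch of the path in which the bonds change lies behind, the electronic energy at B3LYP-D3(BJ)/def2-SVP in the gas phase has come to 16.5 kcal/mol above the complex of the two partners; H3-C5 measures 1.11 Å (bond order 0.81), H7-O9 measures 0.99 Å (0.72), H3-C3 measures 1.67 Å (0.11), O7-H7 measures 1.52 Å (0.15). The path goes on beyond the point at 76% of that stretch: the energy there is still 18.5 kcal/mol above the minimum at the product end of the path. The step comes out with a -2.0 kcal/mol reaction energy in electronic energy between the minima at the two ends of the path at B3LYP-D3(BJ)/def2-SVP in the gas phase.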